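I start with the bonds in `Cc1cc(-c2ccccc2F)c[n:8][c:5]1[N:2]=[N+:9]=[N-:3]>>Cc1cc(-c2ccccc2F)c[n:8]2[c:5]1[n:2][n:9][n:3]2`. One bond has to be made: N8-N3 forms. No bond is drawn as breaking. N8 is the ring nitrogen, C5 is its neighbour, and C5 carries the azide chain N2, N9, N3. The end atom of that chain, N3, has to reach N8. Closing N8-N3 makes a five-membered ring of N8, C5, N2, N9 and N3. C5-N2 gains double-bond character. As drawn, from left to right, this step is an azide-tetrazole ring closure.

I take the saddle point and the minima on both sides as optimised at B3LYP-D3(BJ)/def2-SVP. Every other level is a single point on those geometries. Two questions are open for me. How far does each other level stand from the geometry's own level? And how high is the barrier at each of them? The setting, unless another is named: electronic energy, B3LYP-D3(BJ)/def2-SVP, the gas phase, with a barrier measured from the reactant at its lowest located minimum.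

I go level by level and keep one order throughout. Going to the calculation at the next level, with B3LYP-D3(BJ)/def2-SVP as the reference, B3LYP/6-31G(d)//B3LYP-D3(BJ)/def2-SVP gives a barrier, counted from the reactant at its lowest located minimum, that is 2.1 kcal/mol lower, in electronic energy in the gas phase. Now come two levels that differ from each other in basis set alone. For the one, with B3LYP-D3(BJ)/def2-SVP as the reference, PBE0-D3(BJ)/def2-SVP//B3LYP-D3(BJ)/def2-SVP moves the barrier, counted from the reactant at its lowest located minimum, by no more than 0.2 kcal/mol, in electronic energy in the gas phase: the two values count as about the same. For its partner, with B3LYP-D3(BJ)/def2-SVP as the reference, PBE0-D3(BJ)/def2-TZVP//B3LYP-D3(BJ)/def2-SVP moves the barrier, counted from the reactant at its lowest located minimum, by no more than 0.5 kcal/mol, in electronic energy in the gas phase: the two values count as about the same. Two levels remain. Of this pair, with B3LYP-D3(BJ)/def2-SVP as the reference, M06-2X/6-311+G(d,p)//B3LYP-D3(BJ)/def2-SVP gives a barrier, counted from the reactant at its lowest located minimum, that is 2.0 kcal/mol higher, in electronic energy in the gas phase. To close the shifts, with B3LYP-D3(BJ)/def2-SVP as the reference, ωB97X-D/def2-TZVP//B3LYP-D3(BJ)/def2-SVP gives a barrier, counted from the reactant at its lowest located minimum, that is 1.2 kcal/mol higher, in electronic energy in the gas phase.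

Now the barriers themselves, in the same order. At the geometry's own level, the closure of the ring faces a barrier of 20.0 kcal/mol in electronic energy above the reactant at its lowest located minimum at B3LYP-D3(BJ)/def2-SVP in the gas phase. The calculation then finds a barrier of 17.9 kcal/mol in electronic energy above the reactant at its lowest located minimum at B3LYP/6-31G(d)//B3LYP-D3(BJ)/def2-SVP in the gas phase. Next in my order stands a barrier of 20.2 kcal/mol in electronic energy above the reactant at its lowest located minimum at PBE0-D3(BJ)/def2-SVP//B3LYP-D3(BJ)/def2-SVP in the gas phase. Its partner brings a barrier of 19.5 kcal/mol in electronic energy above the reactant at its lowest located minimum at PBE0-D3(BJ)/def2-TZVP//B3LYP-D3(BJ)/def2-SVP in the gas phase. I write down a barrier of 22.0 kcal/mol in electronic energy above the reactant at its lowest located minimum at M06-2X/6-311+G(d,p)//B3LYP-D3(BJ)/def2-SVP in the gas phase. The barriers end with a barrier of 21.2 kcal/mol in electronic energy above the reactant at its lowest located minimum at ωB97X-D/def2-TZVP//B3LYP-D3(BJ)/def2-SVP in the gas phase.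

I turn to the other end of the path. Where does the closed ring stand against the open azide? I read the same six levels in the same order. The geometry's own level has a 0.8 kcal/mol reaction energy in electronic energy between the reactant and the product, each at its lowest located minimum at B3LYP-D3(BJ)/def2-SVP in the gas phase. Then comes a -2.1 kcal/mol reaction energy in electronic energy between the reactant and the product, each at its lowest located minimum at B3LYP/6-31G(d)//B3LYP-D3(BJ)/def2-SVP in the gas phase. The computed value after that is a -3.5 kcal/mol reaction energy in electronic energy between the reactant and the product, each at its lowest located minimum at PBE0-D3(BJ)/def2-SVP//B3LYP-D3(BJ)/def2-SVP in the gas phase. Its partner brings a -5.1 kcal/mol reaction energy in electronic energy between the reactant and the product, each at its lowest located minimum at PBE0-D3(BJ)/def2-TZVP//B3LYP-D3(BJ)/def2-SVP in the gas phase. I add a -3.2 kcal/mol reaction energy in electronic energy between the reactant and the product, each at its lowest located minimum at M06-2X/6-311+G(d,p)//B3LYP-D3(BJ)/def2-SVP in the gas phase. I end on a -4.1 kcal/mol reaction energy in electronic energy between the reactant and the product, each at its lowest located minimum at ωB97X-D/def2-TZVP//B3LYP-D3(BJ)/def2-SVP in the gas phase.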